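How does this bromine-bearing ketene join the aldehyde, and how high is the barrier of that step?

Let's take it slowly and start from the drawing: `O=[C:2]=[CH:3]Br.COCC[CH:5]=[O:7]>>COCC[C@@H:5]1[C@@H:3](Br)[C:2](=O)[O:7]1`. On the left stands the ketene `O=[C:2]=[CH:3]Br`. Its central carbon, C2, carries an oxygen by one double bond and C3 by another, and it has no further neighbour. C3 carries one bromine and one hydrogen. Next to it stands the aldehyde `COCC[CH:5]=[O:7]`. Its carbonyl carbon, C5, has a double bond to O7, one hydrogen, and a chain of two methylene groups that ends in a methoxy group. The ether oxygen of that chain carries no label, and no bond at it changes.

Now look at the right-hand side. The product `COCC[C@H:5]1[O:7][C:2](=O)[C@@H:3]1Br` is a lactone, with a four-membered ring of one oxygen and three carbons. Walk round that ring: C5 is bonded to C3, C3 to C2, C2 to O7, and O7 back to C5. Two bonds form. C3-C5 joins the bromine-bearing carbon of the ketene to the aldehyde carbon, and C2-O7 joins the central ketene carbon to the aldehyde oxygen. The double bond between C3 and C2 has to give way, so C3-C2 drops to a single bond. C5-O7 drops to a single bond as well. The outer oxygen on C2 remains as a carbonyl oxygen. The bromine remains on C3 and the chain remains on C5, so each of these two carbons now carries four different groups, and the product is drawn with one definite arrangement at them. No atom is lost: everything in the two molecules ends up in the product.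

No structure was relaxed in a solvent: each number there rests on single points at the gas-phase geometries and is set against the gas phase; energies are electronic, at B3LYP-D3(BJ)/def2-SVP, the barrier counted from the complex of the two partners; 0.5 kcal/mol or less counts as about the same.

The calculation gives this step a barrier of 19.7 kcal/mol in the gas phase.

In the conductor-like model acetonitrile lowers the barrier by 1.6 kcal/mol and toluene lowers it by 0.8 kcal/mol.

In SMD acetonitrile lowers the barrier by 2.4 kcal/mol and toluene lowers it by 1.3 kcal/mol.

Between the conductor-like model and SMD the barrier differs most for acetonitrile: by 0.8 kcal/mol, SMD's being the lower.

In the product, C2 is the carbonyl carbon of the ring.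

Charges are IAO charges.

The labelled atoms as drawn are C2, the central ketene carbon, C3, the carbon bearing bromine, C5, the aldehyde carbon, and O7, the aldehyde oxygen; at them C3-C5 forms, C2-O7 forms, C3-C2 drops to a single bond and C5-O7 drops to a single bond.

Signs aside, the labelled atoms bear about as much charge at the transition state as at the reactant end of the path.

In every 100 steps computed alike whose labelled atoms bear about as much charge, signs aside, at the transition state, acetonitrile in the conductor-like model lowers the barrier in 51, raises it in 16 and leaves it about the same in 33: this step belongs to the 51 with the lower barrier; in SMD acetonitrile lowers this step's barrier.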